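Let us begin with the drawn structures: `C1[C@H](O)C=C2OC(C([C@@H]([OH:3])c3ccccc3)=C2C1)=O.c1[n+:2](cn(c1)C)[C:6](C)=O.O=C(C)[O-:9]>>[C:6](C)([O:3][C@H](C1=C2C(OC1=O)=C[C@@H](O)CC2)c1ccccc1)=O.[OH:9]C(=O)C.c1c[n:2]cn1C`. On the left, O3 and H3 make up the hydroxyl group on the carbon of the substrate that also bears the phenyl ring. C6 is the acetyl carbon, bonded to N2 of the methylimidazolium ring, and O9 is an oxygen of the acetate. The acetyl methylimidazolium carries the positive charge and the acetate the negative one. On the right, the acetyl group is bonded to O3 as an ester, the former H3 is bonded to O9 in acetic acid, and N2 belongs to the neutral methylimidazole. So O3-C6 forms, H3-O9 forms, C6-N2 breaks and O3-H3 breaks.

The step is an acyl transfer from an acyl imidazolium ion to an alcohol, with a carboxylate taking the proton.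

The forecaster had the drawings, the changing bonds, the method and the questions, and no number. The forecaster reasoned that the cation would be a very reactive acyl donor because its leaving group would depart as a stable neutral ring. The forecaster pictured acetate and the cation held together as an ion pair, and it reasoned that much of the barrier would come from reorganising that pair. The forecaster concluded that the barrier should reflect that stabilised pair set against a very reactive acyl donor. The forecaster argued that acetate would be a strong base in the gas phase and that the hydroxyl proton would become more acidic as O3 bonded to C6. It expected O3-H3 to be stretched clearly beyond its normal length at the transition state, with H3 not yet fully on O9. The forming O3-C6 bond should be long compared with a finished ester bond, near the stage of a tetrahedral-like addition.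

We turn to the calculation. Counting starts at the path's first minimum, with gas-phase electronic energy; in that minimum the molecules lie together as one complex. The neural network potential OrbMol v2 produced the energies and structures. The potential imitates ωB97M-V with def2-TZVPD. A small network taught on like steps at the potential's target DFT level adjusted the electronic energies and left the geometries unchanged.

Across the step we write down an energy change of -19.6 kcal/mol between the two end minima, where the products lie together as one complex. For the height of the step the board gets a barrier of 6.3 kcal/mol. The blind forecast of 11.0 kcal/mol for the barrier was 4.7 kcal/mol too high. The start is one located arrangement of the partners, in one conformer, which need not be the lowest.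

Now the bonds, one at a time. The Wiberg bond orders were computed with GFN2-xTB. At the leaving group, the reactant shows C6-N2 at 1.45 Å in the path's first minimum. The saddle point has C6-N2 measuring 1.51 Å at the transition state, together with a bond order of 0.83 for C6-N2.

For the ester bond we note a bond order of 0.29 for O3-C6. The product shows O3-C6 measuring 1.37 Å at the path's product end, and the saddle point has O3-C6 measuring 2.01 Å in the transition state. The forecast of 1.75 Å for O3-C6 came out 0.26 Å too short.

Now the proton on the acetate side. The saddle point has a bond order of 0.54 for H3-O9 and H3-O9 at 1.12 Å at the saddle, and the product shows H3-O9 at 0.98 Å at the product end of the path.

On the hydroxyl group we note a bond order of 0.28 for O3-H3 in the transition structure. The reactant shows an O3-H3 length of 1.02 Å at the reactant end, and the saddle point has O3-H3 at 1.31 Å at the saddle point. The forecast of 1.20 Å for O3-H3 ended up 0.11 Å too short. The electronic energies contain no zero-point energy, and a hydrogen moves in this step. At the end of this path the imidazole has left the carbon; a shallow tetrahedral adduct on the way is not ruled out at the reference level.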